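`C/[N:1]=[C:4](C)/[CH:6]=[CH:5]\O`

The bonds to be made and broken lie among N1, C4, C5 and C6 of this step: `C/[N:1]=[C:4](C)/[CH:6]=[CH:5]\O>>C[N:1]1[C@H:5](O)[CH:6]=[C:4]1C`. What is called its class here: steps of two public data sets, computed anew, whose bonds form, break and change in order between the same elements and in the same pattern as this one's. The reactant is an open chain with no formal charge on any atom. N1 bears a methyl group and is double-bonded to C4; C4 bears a second methyl group and is single-bonded to C6; C6 bears one hydrogen and is double-bonded to C5; C5 bears one hydrogen and a hydroxyl group. The molecule is at once an imine, at C4-N1, and an enol, at C5-C6, the two double bonds being joined through C4-C6. As drawn, the hydroxyl group and C4 stand on the same side of the C5-C6 double bond, and the methyl group on N1 stands opposite C6 across the C4-N1 double bond. The step is an isomerisation: the product holds the same atoms, and every hydrogen stays on the atom that bears it in the reactant. The two ends of the chain of reacting atoms, N1 and C5, are the atoms that must join. C5-N1 forms, and it is the one new bond between atoms not bonded in the reactant. C5-C6 drops to a single bond, C4-N1 drops to a single bond, and C4-C6 rises to a double bond. No bond breaks outright. What is new in the product is a four-membered ring, with one double bond in it, at C4-C6. N1 now bears three single bonds, and C5, with its hydroxyl group and hydrogen, is a stereocentre, drawn as one enantiomer. Both barriers are electronic energies in the gas phase, counted from the minimum at the reactant end of the path, on geometries from B3LYP-D3(BJ)/def2-SVP. -0.6 kcal/mol: by so much this step's barrier moves from B3LYP/def2-SVP, 43.4 kcal/mol, to B3LYP-D3(BJ)/def2-SVP, 42.8 kcal/mol. That move has a median of -0.1 kcal/mol in its class (261 steps computed alike) and runs from -0.7 kcal/mol to +0.4 kcal/mol in eight of ten: this step lies inside that span. A small median move, -0.1 kcal/mol: what counts on a next step of this class computed alike is the allowance, 0.6 kcal/mol around the barrier at B3LYP/def2-SVP with the median added: it held in eight of ten or more of these steps. For this step the sum is 43.3 kcal/mol and the barrier at B3LYP-D3(BJ)/def2-SVP 42.8 kcal/mol: 0.5 kcal/mol apart, within the allowance; with nothing added the two barriers lie 0.6 kcal/mol apart; this step is one of the 261 steps counted.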